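Student: How high is the barrier for this loss of methane, and what does the transition state look like?

Let me begin with what the forecaster could see, and what not. It saw the drawn structures, the list of bonds that change, and the method and medium of the calculation. It saw no length, no bond order and no energy. The reactant is `C=[C:6]([NH:5][NH:9]N)[CH3:1]`. The products are methane, `[CH4:1]`, and the fragment `C=[C-:6]/[NH+:5]=[N:9]/N`. Reading the drawings side by side, the methyl carbon C1 is bonded to C6 in the reactant and H9 is bonded to N9. In the products C1-H9 forms, C1-C6 breaks and N9-H9 breaks. The reacting atoms C1, C6, N5, N9 and H9 make a ring of five atoms at the transition state. In the second product C6 is drawn with a negative formal charge and N5 with a positive one, and N5-N9 rises to a double bond.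

Now the forecast. The forecaster reasoned that a strong bond between the unsaturated carbon and the methyl carbon had to be given up. It thought that nothing would make up for this at C6, which it pictured as two-coordinate in the product. The forecaster argued that the methyl group would have to turn away from its carbon partner to accept the hydrogen. The five-membered arrangement should, in the forecaster's view, offer a poor angle for the hydrogen transfer. It reasoned that the amino group on N9 and the lone pair on N5 would help the developing nitrogen-nitrogen double bond. The forecaster mistakenly thought that the neighbouring methylene double bond might spread the charge at C6, whose vinyl-type lone pair is in fact orthogonal to that π bond. Neither effect was expected to bring the barrier down by much, so a very high barrier was expected. The forecaster judged the product to be high in energy, so the transition state should look like the product. H9 was expected to be shared between N9 and C1, and the forecaster guessed the two lengths from what it assumed for comparable transfers from nitrogen to carbon.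

Bond orders (Wiberg, IAO basis) and IAO charges are ours, at B3LYP-D3(BJ)/def2-SVP on the geometries of the RGD1 data set. The saddle point and the energies are that set's own: electronic energies at B3LYP-D3/TZVP in the gas phase, each side as the set optimised it, each molecule on its own. The set assigned the saddle point to this reaction with a trained classifier, and it reports no path followed from it at a DFT level.

Take the geometry of the five-membered ring before any energy. For the new bond to the methyl carbon, the optimised saddle point has a C1-H9 distance of 1.35 Å at the transition state. The forecast of 1.40 Å for C1-H9 came out 0.05 Å too long, which counts as a hit. On the other side of the same hydrogen, the structure shows an N9-H9 distance of 1.33 Å. About this bond to nitrogen: the forecast of 1.32 Å for N9-H9 came out 0.01 Å too short, which counts as a hit. The carbon-carbon bond that is given up appears with a C1-C6 distance of 2.31 Å.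

Lengths alone do not say how far a bond has changed, and the bond orders are the tool for that. On the hydrogen's two bonds: C1-H9 stands at 50% of its change in bond order, and N9-H9 stands at 53% of its change in bond order. For the carbon-carbon bond, C1-C6 stands at 68% of its change in bond order. Averaged over these bonds, the three forming and breaking bonds have made 57% of their change in bond order on average. The nitrogen-nitrogen bond shows an N5-N9 bond order of 1.06. That brings us to the look of the saddle point as a whole: the blind forecast that the transition state would be late does not hold: the saddle point is central.

The energies come next, and I give the two that frame the barrier ahead of it. Between the two sides the data set has a reaction energy of 53.8 kcal/mol. For the back reaction, methane adding to the fragment, there is a reverse barrier of 34.5 kcal/mol above the separate products. Your question about the forward direction is answered by an 88.3 kcal/mol barrier above the reactant. On that height, the blind forecast of 95.0 kcal/mol for the barrier came out 6.7 kcal/mol too high.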